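Let us start with what sits on the reacting atoms. In `[CH:2]#[N+:1][CH2-:7]`, N1 stands between two carbons and carries the formal plus charge: C2 has one hydrogen, and C7 has two hydrogens and the formal minus charge. In `O=[N+]([O-])c1ccc(C[C:5]#[CH:8])cc1`, C8 has one hydrogen, and C5 carries a methylene group that leads to a benzene ring with a nitro group at the opposite position. Written as a step, this is `[CH:2]#[N+:1][CH2-:7].O=[N+]([O-])c1ccc(C[C:5]#[CH:8])cc1>>O=[N+]([O-])c1ccc(C[C:5]2=[CH:8][CH:2]=[N:1][CH2:7]2)cc1`. The step drawn here, read from left to right, is a 1,3-dipolar cycloaddition of a nitrile ylide to an alkyne. Two new bonds form, C2-C8 and C7-C5, and the drawn product holds a five-membered ring of C5, C8, C2, N1 and C7.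

We have the saddle point and the minima on both sides from optimisation at B3LYP-D3(BJ)/def2-SVP, and every other level is a single point on those geometries. What barrier belongs to this saddle point at each level, and how far do the numbers differ from level to level? The setting, unless another is named: electronic energy, B3LYP-D3(BJ)/def2-SVP, the gas phase, with a barrier measured from the separated molecules. We begin with the geometry's own level, which gives a 6.0 kcal/mol barrier at B3LYP-D3(BJ)/def2-SVP in the gas phase, in electronic energy, above the separated molecules. Strip the dispersion term and the calculation has a 12.4 kcal/mol barrier at B3LYP/def2-SVP//B3LYP-D3(BJ)/def2-SVP in the gas phase, in electronic energy, above the separated molecules. Put the dispersion term back and change the basis set, and the saddle point stands at a 7.6 kcal/mol barrier at B3LYP-D3(BJ)/def2-TZVP//B3LYP-D3(BJ)/def2-SVP in the gas phase, in electronic energy, above the separated molecules. Staying with that basis set, we change the functional and come to a 6.2 kcal/mol barrier at PBE0-D3(BJ)/def2-TZVP//B3LYP-D3(BJ)/def2-SVP in the gas phase, in electronic energy, above the separated molecules. The next two functionals bring a 9.1 kcal/mol barrier at M06-2X/def2-TZVP//B3LYP-D3(BJ)/def2-SVP in the gas phase, in electronic energy, above the separated molecules and an 8.6 kcal/mol barrier at ωB97M-V/def2-TZVP//B3LYP-D3(BJ)/def2-SVP in the gas phase, in electronic energy, above the separated molecules.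

Now the far end of the path, the product against the two starting molecules. The geometry's own level gives a reaction energy of -93.1 kcal/mol at B3LYP-D3(BJ)/def2-SVP in the gas phase, in electronic energy, between the separate, relaxed molecules of the two sides, and stripping the dispersion term gives a reaction energy of -87.1 kcal/mol at B3LYP/def2-SVP//B3LYP-D3(BJ)/def2-SVP in the gas phase, in electronic energy, between the separate, relaxed molecules of the two sides. Changing the basis set brings a reaction energy of -87.8 kcal/mol at B3LYP-D3(BJ)/def2-TZVP//B3LYP-D3(BJ)/def2-SVP in the gas phase, in electronic energy, between the separate, relaxed molecules of the two sides. On that basis set, the other functionals bring a reaction energy of -99.7 kcal/mol at PBE0-D3(BJ)/def2-TZVP//B3LYP-D3(BJ)/def2-SVP in the gas phase, in electronic energy, between the separate, relaxed molecules of the two sides, a reaction energy of -91.0 kcal/mol at M06-2X/def2-TZVP//B3LYP-D3(BJ)/def2-SVP in the gas phase, in electronic energy, between the separate, relaxed molecules of the two sides and a reaction energy of -95.6 kcal/mol at ωB97M-V/def2-TZVP//B3LYP-D3(BJ)/def2-SVP in the gas phase, in electronic energy, between the separate, relaxed molecules of the two sides.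

How far does each barrier stand from the one at the geometry's own level? We take the dispersion term: at B3LYP-D3(BJ)/def2-SVP, in electronic energy, the D3(BJ) dispersion term lowers the barrier, counted from the separated molecules, by 6.4 kcal/mol. For the basis set, from B3LYP-D3(BJ)/def2-SVP to B3LYP-D3(BJ)/def2-TZVP//B3LYP-D3(BJ)/def2-SVP the barrier, counted from the separated molecules, rises by 1.6 kcal/mol; both barriers are in electronic energy in the gas phase. Turning to the functionals, from B3LYP-D3(BJ)/def2-SVP to PBE0-D3(BJ)/def2-TZVP//B3LYP-D3(BJ)/def2-SVP the barrier, counted from the separated molecules, moves by 0.2 kcal/mol: the two values count as about the same; both barriers are in electronic energy in the gas phase. Next, from B3LYP-D3(BJ)/def2-SVP to M06-2X/def2-TZVP//B3LYP-D3(BJ)/def2-SVP the barrier, counted from the separated molecules, rises by 3.1 kcal/mol; both barriers are in electronic energy in the gas phase. Last, from B3LYP-D3(BJ)/def2-SVP to ωB97M-V/def2-TZVP//B3LYP-D3(BJ)/def2-SVP the barrier, counted from the separated molecules, rises by 2.6 kcal/mol; both barriers are in electronic energy in the gas phase.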